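`COc1ccc([N:8]=[N+:9]=[N-:1])cc1.C[C:4]#[C:2]Br>>COc1ccc(-[n:8]2[n:9][n:1][c:2](Br)[c:4]2C)cc1`

`CC(C)(C)[N:8]=[N+:9]=[N-:1].C[C:4]#[C:2]Br>>CC(C)(C)[n:8]1[n:9][n:1][c:2](Br)[c:4]1C`

Each of the two reactions drawn here, read from left to right, is a 1,3-dipolar cycloaddition of an azide to an alkyne.

The single change between the two drawings sits on N8. The 4-methoxyphenyl member has a benzene ring there, bonded to N8 through one ring carbon and carrying a methoxy group at the opposite ring position. The tert-butyl member has a carbon there that carries three methyl groups. N8 is one of the atoms that gains a bond, and the changed group stands directly on it.

In each member, one molecule is an organic azide, a chain of three nitrogens: N8, then N9 in the middle, drawn with a positive charge, then N1 at the end, drawn with a negative charge. The other molecule, shared by both members, is an alkyne: C4 and C2 are joined by a triple bond, C4 carries a methyl group and C2 carries the bromine.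

In both members, two bonds form, N8-C4 and N1-C2, and no bond breaks. The triple bond C4-C2 becomes a bond of the new ring. Each product is a triazole, a ring of five atoms made up of N8, N9, N1, C2 and C4. In that ring, N8 keeps the changed group, C4 keeps the methyl group and C2 keeps the bromine.

The numbers compared are electronic energies at B3LYP-D3(BJ)/def2-SVP; each structure is the one optimised in the gas phase, and the solvent model is laid on it by a single point; at 1.0 kcal/mol or less a gap counts as too close to call; either member's barrier starts from the separated molecules.

For the 4-methoxyphenyl member the barrier in the gas phase is 15.8 kcal/mol, for the tert-butyl member it is 17.6 kcal/mol; between the two lies a gap of 1.8 kcal/mol, the 4-methoxyphenyl member being the lower.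

In a conductor-like polarizable continuum model of acetonitrile, the 4-methoxyphenyl member has a barrier of 16.7 kcal/mol and the tert-butyl member one of 18.4 kcal/mol: the two lie 1.7 kcal/mol apart, and the 4-methoxyphenyl member has the lower barrier.

Set against the gas phase, the conductor-like model of acetonitrile moves the 4-methoxyphenyl member's barrier by +0.9 kcal/mol and the tert-butyl member's by +0.8 kcal/mol; the gap, the tert-butyl member's barrier less the 4-methoxyphenyl member's, goes from +1.8 kcal/mol to +1.7 kcal/mol: a move of 0.1 kcal/mol.

Taking the counted pairs of the class together, 420 pairs of 327 reactions, a gap moves by 0.3 kcal/mol in the median where a barrier moves by 2.0 kcal/mol (sizes alone), and by 0.8 kcal/mol or less in eight pairs of ten; among the 226 pairs with a called gap in the gas phase the order is the same in the conductor-like model of acetonitrile for 185, the other way round for none and too close to call for 41; this pair is one of those counted.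

If a further pair of this class is in question, the gap in the conductor-like model of acetonitrile is estimated as the gap in the gas phase, plus or minus 0.8 kcal/mol in eight cases of ten; the barriers themselves move at least twice as far: 2.0 kcal/mol in the median against 0.3 kcal/mol; how true the continuum model is lies outside these numbers.

With 0.1 kcal/mol, the move of this pair's gap lies within the 0.8 kcal/mol that eight of ten keep; and the order stands: the lower barrier is the 4-methoxyphenyl member's in the gas phase and in the conductor-like model of acetonitrile.

How often such an estimate holds was counted on some computed cases of the class; for further cases it may hold less often.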